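In `C1COC([C@H:5]([CH:7]=[CH2:2])[O:1][C:8]#[N:4])O1>>C1COC(/[CH:5]=[CH:7]\[CH2:2][N:4]=[C:8]=[O:1])O1`, the bond to be made is N4-C2 and the bond to be broken is O1-C5. As drawn, from left to right, this step is a [3,3]-sigmatropic rearrangement of an allylic cyanate or thiocyanate to an isocyanate or isothiocyanate. The reactant `[CH2:2]=[CH:7][C@H:5]([O:1][C:8]#[N:4])C1OCCO1` contains an allyl unit of three carbons, C5, C7 and C2. C5 is a stereocentre: it bears one hydrogen, the oxygen O1, the vinyl carbon C7 and a dioxolane ring, attached through the ring carbon that lies between the two ring oxygens. This ring has five members, and none of its bonds stands among those that change. C7 carries one hydrogen and is double-bonded to the terminal methylene carbon C2. O1 links C5 to the cyanate carbon C8, and C8 is triple-bonded to the terminal nitrogen N4. At the saddle point the six atoms O1, C8, N4, C2, C7 and C5 form a ring. Four bonds change their order in the same step: C8-O1 rises to a double bond, N4-C8 drops to a double bond, C7-C2 drops to a single bond, and C5-C7 rises to a double bond. What is new in the product `[O:1]=[C:8]=[N:4][CH2:2]/[CH:7]=[CH:5]\C1OCCO1` is the isocyanate group on the methylene carbon C2, with C8 joined to N4 and to the terminal O1, and the alkene between C5 and C7. That alkene is drawn Z, with the dioxolane ring on C5 and the methylene carbon C2 on the same side. C5 now bears one hydrogen and is a stereocentre no longer. In this class one molecule passes through the saddle point; level, geometries and harmonic frequencies: B3LYP-D3(BJ)/def2-SVP, gas phase; both barriers count from the reactant at its lowest located minimum. Added here is the change in zero-point energy, the energy that a molecule's vibrations keep even at absolute zero. 14.8 kcal/mol in electronic energy, 13.8 kcal/mol with zero-point energy: a correction of -1.0 kcal/mol. In the 168 reactions counted for this class the median correction is -0.9 kcal/mol, four in five from -1.4 kcal/mol to -0.6 kcal/mol. Taking 0.9 kcal/mol off the electronic barrier of each of these reactions gave the one with zero-point energy to within 0.5 kcal/mol in at least four cases in five: the margin to keep. 14.8 kcal/mol less 0.9 kcal/mol leaves 13.9 kcal/mol; computed: 13.8 kcal/mol; the gap, 0.1 kcal/mol, lies inside the margin.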